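The drawn reaction, `Cl[C:2]([CH:10]=[C:6]=[O:7])=[O:4].C[C:5](c1cccc([N+](=O)[O-])c1)=[O:8]>>C[C@:5]1(c2cccc([N+](=O)[O-])c2)[O:4][C:2](Cl)=[CH:10][C:6](=[O:7])[O:8]1`, puts a chlorine and a doubly bonded oxygen, O4, on C2, and a methyl group, a nitrophenyl ring and a doubly bonded oxygen, O8, on C5. As drawn, from left to right, this step is a [4+2] cycloaddition of an alpha-oxoketene with a carbonyl compound to a 1,3-dioxin-4-one.

The ketene, `[O:7]=[C:6]=[CH:10][C:2](=[O:4])Cl`, is a chain of three carbons. At one end stands C2, the acid chloride carbon, with its chlorine and O4. In the middle stands C10, which carries the one hydrogen of this molecule and is joined by a single bond to C2. At the other end stands C6, the ketene carbon, doubly bonded to both C10 and O7. The ketone, `C[C:5](=[O:8])c1cccc([N+](=O)[O-])c1`, has its carbonyl carbon at C5, and the benzene ring on C5 carries a nitro group in the meta position.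

Two bonds form. O4-C5 joins the oxygen of the acid chloride to the ketone carbon, and C6-O8 joins the ketene carbon to the ketone oxygen. Three drawn double bonds become single: O4-C2 drops to a single bond, and so do C10-C6 and C5-O8. C2-C10 rises to a double bond. No bond to the chlorine, the methyl group or the nitro group changes as drawn.

The product, `C[C@@:5]1(c2cccc([N+](=O)[O-])c2)[O:8][C:6](=[O:7])[CH:10]=[C:2](Cl)[O:4]1`, has a new six-membered ring with two oxygens in it. C5 now bears both ring oxygens, the methyl group and the nitrophenyl ring, and is a stereocentre. C2 bears the chlorine as an alkene carbon, and C6 bears O7 as a ring carbonyl.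

Geometries from B3LYP-D3(BJ)/def2-SVP; on them electronic energies in the gas phase, barriers from the complex of the two partners. Counted from the separated molecules this step's barrier at B3LYP-D3(BJ)/def2-SVP is 0.7 kcal/mol: the two first bind to a complex 8.8 kcal/mol below them, and it is from that complex that the climb to the saddle point starts; so the barriers here count from it. The depth of the complex is no sharp number here: in a double-zeta basis close partners borrow each other's basis functions, and that lowers both the complex and the transition state by a few kcal/mol against the separated molecules. At B3LYP-D3(BJ)/def2-SVP this step's barrier is 9.5 kcal/mol, at ωB97M-V/def2-TZVP 11.9 kcal/mol: a move by +2.4 kcal/mol. Over 248 steps of the class, computed alike, that change has a median of +3.2 kcal/mol; its middle eight tenths run from +2.1 kcal/mol to +3.8 kcal/mol: this step lies inside that span. In eight of ten or more of these steps the class's median, added to the barrier at B3LYP-D3(BJ)/def2-SVP, gave the barrier at ωB97M-V/def2-TZVP to within 1.1 kcal/mol: on a next step of the class computed alike allow for that much. For this step the sum is 12.7 kcal/mol and the barrier at ωB97M-V/def2-TZVP 11.9 kcal/mol: 0.8 kcal/mol apart, within the allowance; taken as it is, the barrier at B3LYP-D3(BJ)/def2-SVP misses that at ωB97M-V/def2-TZVP by 2.4 kcal/mol; this step is one of the 248 steps counted.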